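The forecaster reasoned that the hydrogen to be moved belongs to an ordinary methyl group with nothing nearby to loosen it. It thought that the nitrogen receiving this hydrogen would be a reluctant partner, since its lone pair was mistakenly pictured as partly engaged by the neighbouring hydroxyl oxygen, which instead lowers the nitrogen's basicity inductively. The forecaster argued that the product side should offer poor compensation, because a conjugated pair of double bonds would be exchanged for a cumulated allene. It reasoned that the new alkene pi bond would repay only part of that cost. From these points the forecaster concluded that the barrier should be high for a cleavage of this kind. The forecaster inferred that the transition state should lie late. It expected the breaking carbon-carbon bond to be substantially stretched there, and it expected the breaking bond from carbon to hydrogen to be clearly lengthened as well.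

The structures themselves fix the bookkeeping. The reactant `C=[C:4](/[CH:3]=[N:7]\O)[CH:8](C)[CH3:9]` carries an isopropyl group on C4, and C4 is joined through C3 to the oxime nitrogen N7. One methyl carbon of the isopropyl group is C9, which bears H9, and the central carbon of that group is C8. The atoms H9, C9, C8, C4, C3 and N7 can close a ring of six atoms. Within that ring N7-H9 forms, C9-H9 breaks and C8-C4 breaks. C8-C9 rises to a double bond, C4-C3 rises to a double bond, and C3-N7 drops to a single bond. The isopropyl group leaves as `C=CC`, and the remainder becomes `C=C=CNO`, an allene bearing the hydroxylamine group.

The geometry comes next. In the reactant the calculation gives C9-H9 measuring 1.10 Å at the reactant end of the path and C8-C4 measuring 1.53 Å. At the saddle point the calculation gives lengths of 1.26 Å for N7-H9 and 1.43 Å for C9-H9 and 2.30 Å for C8-C4 at the transition state. The new bond to nitrogen ends as N7-H9 measuring 1.02 Å at the product end of the path.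

How far each bond has changed is a matter of bond orders; charges are IAO charges and bond orders are Wiberg bond orders in the IAO basis, at B3LYP-D3(BJ)/def2-SVP. For the carbon-carbon cleavage the calculation gives C8-C4 with a bond order of 0.32 at the transition state, and C8-C4 has covered 68% of the way to its product bond order. For the hydrogen transfer, C9-H9 has covered 60% of the way to its product bond order, and N7-H9 has covered 56% of the way to its product bond order. On the two bonds to the migrating hydrogen, C9-H9 and N7-H9 are about equally far along at the transition state. Over the whole ring, the three forming and breaking bonds have made 61% of their change in bond order on average at the transition state. The bonds that only change their order appear as C8-C9 with a bond order of 1.47, C4-C3 with a bond order of 1.52 and C3-N7 with a bond order of 1.30. The migrating hydrogen carries a charge of 0.12 e on H9 at the reactant end of the path and a charge of 0.20 e on H9 at the transition state. As for the course of the path, the path has a single stage.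

The remaining question is how high the saddle point lies. For what comes now, energies are given in electronic energy at ωB97M-V/def2-TZVP//B3LYP-D3(BJ)/def2-SVP in the gas phase, unless something else is named, and a barrier is counted from the minimum at the reactant end of the path. The calculation gives a 79.0 kcal/mol barrier in electronic energy above the minimum at the reactant end of the path at ωB97M-V/def2-TZVP//B3LYP-D3(BJ)/def2-SVP in the gas phase. For the two ends of the path the calculation gives a reaction energy of 47.4 kcal/mol in electronic energy between the minima at the two ends of the path at ωB97M-V/def2-TZVP//B3LYP-D3(BJ)/def2-SVP in the gas phase.

The verdicts can now be taken item by item. On the position of the saddle point: the blind forecast that the transition state would be late holds: the transition state is late. On the bond from carbon to hydrogen: the blind forecast of 1.40 Å for C9-H9 at the transition state came out 0.03 Å too short, which counts as a hit. On the carbon-carbon bond: the forecast of 2.15 Å for C8-C4 came out 0.15 Å too short, which counts as a hit. On the height of the climb: the blind forecast of 53.0 kcal/mol for the barrier in electronic energy above the minimum at the reactant end of the path at ωB97M-V/def2-TZVP//B3LYP-D3(BJ)/def2-SVP in the gas phase came out 26.0 kcal/mol too low.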